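Student: How much does the barrier of this step depend on the level of theory?

Tutor: Let us take it slowly and begin with the drawing, `CCC(=O)[C:7]1=[CH:4][C@:5](C)([C:8](C)=O)[CH:2]=[CH:9]1>>CCC(=O)[C:7]1=[CH:9][C@@H:2]([C:8](C)=O)[C:5](C)=[CH:4]1`, because everything else hangs on it. The left-hand structure has a five-membered ring. C5 is the ring carbon with no hydrogen on it and two groups: a methyl group and an acetyl group, whose carbonyl carbon is C8. One neighbour of C5 is C2, which carries a single hydrogen and is double-bonded to C9, also a ring carbon with a hydrogen. The other neighbour of C5 is C4, which carries a hydrogen and is double-bonded to C7. C7 bears the propanoyl group, which stays in its place on both sides of the arrow.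

Now compare the right-hand structure. The acetyl group stands on C2, and the methyl group has stayed on C5. So C8-C2 forms and C8-C5 breaks. In the same step C5-C4 and C9-C7 each rise to a double bond, while C2-C9 and C7-C4 each drop to a single bond.

The step drawn here, read from left to right, is a [1,5]-sigmatropic shift of an acyl group around a cyclopentadiene ring.

The saddle point and the minima on both sides were optimised at B3LYP-D3(BJ)/def2-SVP, in the gas phase. Every other level here is a single point on those structures. That leaves two questions for you to keep in mind. What does going from the geometry's own level to each of the others do to the barrier? And what value does each level give?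

Before any energy appears, a word on the convention: energies are given in electronic energy at B3LYP-D3(BJ)/def2-SVP in the gas phase and a barrier is counted from the reactant at its lowest located minimum, unless something else is named.

Begin with the dispersion term: at B3LYP-D3(BJ)/def2-SVP, in electronic energy, the D3(BJ) dispersion term moves the barrier, counted from the reactant at its lowest located minimum, by 0.5 kcal/mol: the two values count as about the same. Now take a second functional on the same basis set: set against B3LYP-D3(BJ)/def2-SVP, PBE0-D3(BJ)/def2-SVP//B3LYP-D3(BJ)/def2-SVP moves the barrier, counted from the reactant at its lowest located minimum, by 0.6 kcal/mol: the two values count as about the same; both barriers are in electronic energy in the gas phase. The last level has another functional and another basis set: set against B3LYP-D3(BJ)/def2-SVP, M06-2X/def2-TZVP//B3LYP-D3(BJ)/def2-SVP raises the barrier, counted from the reactant at its lowest located minimum, by 1.1 kcal/mol; both barriers are in electronic energy in the gas phase.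

Now for the barriers themselves, in that same order of levels. The geometry's own level gives the step a barrier of 25.0 kcal/mol at B3LYP-D3(BJ)/def2-SVP in the gas phase, in electronic energy, above the reactant at its lowest located minimum. With the dispersion term left out, the calculation has a barrier of 24.5 kcal/mol at B3LYP/def2-SVP//B3LYP-D3(BJ)/def2-SVP in the gas phase, in electronic energy, above the reactant at its lowest located minimum. Next comes a barrier of 24.4 kcal/mol at PBE0-D3(BJ)/def2-SVP//B3LYP-D3(BJ)/def2-SVP in the gas phase, in electronic energy, above the reactant at its lowest located minimum. The last single point gives a barrier of 26.1 kcal/mol at M06-2X/def2-TZVP//B3LYP-D3(BJ)/def2-SVP in the gas phase, in electronic energy, above the reactant at its lowest located minimum.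

You may also want the two ends of the path, from the ring with the acetyl group on C5 to the ring with it on C2. The geometry's own level gives a reaction energy of -2.8 kcal/mol at B3LYP-D3(BJ)/def2-SVP in the gas phase, in electronic energy, between the reactant and the product, each at its lowest located minimum. Dropping the dispersion term, the calculation has a reaction energy of -3.5 kcal/mol at B3LYP/def2-SVP//B3LYP-D3(BJ)/def2-SVP in the gas phase, in electronic energy, between the reactant and the product, each at its lowest located minimum. Next comes a reaction energy of -3.0 kcal/mol at PBE0-D3(BJ)/def2-SVP//B3LYP-D3(BJ)/def2-SVP in the gas phase, in electronic energy, between the reactant and the product, each at its lowest located minimum. The last single point gives a reaction energy of -2.4 kcal/mol at M06-2X/def2-TZVP//B3LYP-D3(BJ)/def2-SVP in the gas phase, in electronic energy, between the reactant and the product, each at its lowest located minimum.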